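Notes to self, one step. Reaction as drawn: `Cl[C:7]#[N+:4][N-:9]c1ccccc1.CCO[C:3]#[CH:8]>>CCO[c:3]1[n:9](-c2ccccc2)[n:4][c:7](Cl)[cH:8]1`. Left side first: C7 carries the chlorine and has a triple bond to N4, which has the formal positive charge. N9 is bonded to N4, has the formal negative charge and carries the phenyl ring. In the other molecule, C3 carries the ethoxy group through its oxygen and has a triple bond to C8, the terminal carbon with its hydrogen. On the right, C7-C8 and N9-C3 are new bonds, and a ring of five atoms closes with the chlorine on C7, the phenyl on N9 and the ethoxy on C3.

As drawn, from left to right, this step is a 1,3-dipolar cycloaddition of a nitrile imine to an alkyne.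

The forecaster reasoned that nitrile imines are reactive and that this polarised alkyne is an activated partner. It thought that an alkyne is somewhat stiffer than an alkene and that the dipole must bend at N4. The forecaster judged the electronic barrier from these points. The forecaster reasoned that two pi bonds are traded for two sigma bonds in this step. It expected further stabilisation from the new pyrazole ring in conjugation with the phenyl group. It expected a strongly negative reaction energy.

For the energies, the level is ωB97M-V/def2-TZVP//B3LYP-D3(BJ)/def2-SVP in the gas phase, the energies are given in electronic energy and a barrier is counted from the separated molecules, unless something else is named. The calculation gives a barrier of 4.8 kcal/mol in electronic energy above the separated molecules at ωB97M-V/def2-TZVP//B3LYP-D3(BJ)/def2-SVP in the gas phase. The blind forecast of 10.0 kcal/mol for the barrier in electronic energy above the separated molecules at ωB97M-V/def2-TZVP//B3LYP-D3(BJ)/def2-SVP in the gas phase turned out 5.2 kcal/mol too high.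

Now the kinds of energy, starting from that bare electronic value. Zero-point energy is the vibrational energy that a molecule keeps even in its lowest vibrational state. With that term in, the count comes to a barrier of 5.2 kcal/mol in electronic energy with zero-point energy above the separated molecules at ωB97M-V/def2-TZVP//B3LYP-D3(BJ)/def2-SVP in the gas phase. At B3LYP-D3(BJ)/def2-SVP in the gas phase, electronic energy with zero-point energy in place of electronic energy moves the barrier, counted from the separated molecules, by 0.4 kcal/mol: the two values count as about the same. Enthalpy brings a barrier of 5.1 kcal/mol in enthalpy above the separated molecules at ωB97M-V/def2-TZVP//B3LYP-D3(BJ)/def2-SVP in the gas phase. Next, the harmonic free energy has a barrier of 17.6 kcal/mol in free energy (harmonic, 1 atm) above the separated molecules at ωB97M-V/def2-TZVP//B3LYP-D3(BJ)/def2-SVP in the gas phase. At B3LYP-D3(BJ)/def2-SVP in the gas phase, free energy (harmonic, 1 atm) in place of electronic energy raises the barrier, counted from the separated molecules, by 12.8 kcal/mol. With the low modes after Grimme, the figure is a barrier of 18.6 kcal/mol in free energy (low modes after Grimme, 1 atm) above the separated molecules at ωB97M-V/def2-TZVP//B3LYP-D3(BJ)/def2-SVP in the gas phase. The other standard state brings a barrier of 15.7 kcal/mol in free energy (harmonic, 1 M) above the separated molecules at ωB97M-V/def2-TZVP//B3LYP-D3(BJ)/def2-SVP in the gas phase and a barrier of 16.7 kcal/mol in free energy (low modes after Grimme, 1 M) above the separated molecules at ωB97M-V/def2-TZVP//B3LYP-D3(BJ)/def2-SVP in the gas phase.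

Then the starting point. Everything so far counts from the separated molecules. The complex as zero yields a barrier of 9.6 kcal/mol in electronic energy above the complex of the two partners at ωB97M-V/def2-TZVP//B3LYP-D3(BJ)/def2-SVP in the gas phase. The same zero yields a barrier of 10.7 kcal/mol in free energy (low modes after Grimme, 1 M) above the complex of the two partners at ωB97M-V/def2-TZVP//B3LYP-D3(BJ)/def2-SVP in the gas phase. Counted from the complex of the two partners the barrier in electronic energy at B3LYP-D3(BJ)/def2-SVP in the gas phase is 6.1 kcal/mol higher than counted from the separated molecules. One caution: in a basis of this size each partner borrows the other's basis functions once the two are close, which lowers the complex and the transition state by a few kcal/mol against the separated molecules (basis-set superposition).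

Now where the step leads. The path ends with a reaction energy of -118.9 kcal/mol in electronic energy between the minima at the two ends of the path at ωB97M-V/def2-TZVP//B3LYP-D3(BJ)/def2-SVP in the gas phase. The path also carries a reaction energy of -113.4 kcal/mol in electronic energy between the minima at the two ends of the path at B3LYP-D3(BJ)/def2-SVP in the gas phase. The molecules show a reaction energy of -124.5 kcal/mol in electronic energy between the separate, relaxed molecules of the two sides at ωB97M-V/def2-TZVP//B3LYP-D3(BJ)/def2-SVP in the gas phase. The blind forecast of -75.0 kcal/mol for the reaction energy in electronic energy between the separate, relaxed molecules of the two sides at ωB97M-V/def2-TZVP//B3LYP-D3(BJ)/def2-SVP in the gas phase turned out 49.5 kcal/mol too high.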